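Let us begin with what the forecaster could see, and what not. It had the two drawn molecules, the four bonds that change, and the question; it had no number from any calculation. You can look at the same drawing: `C[C:3](=O)[OH:9].[H]/N=[CH:5]/N>>[H]/N=[C:5](/N)[C:3](C)=O.[OH2:9]`. To fix the names, partner A is `[H]/N=[CH:5]/N`, which bears C5 and H5, and partner B is `C[C:3](=O)[OH:9]`, which bears C3 and O9. Read off the drawing what must happen. C3-C5 forms and O9-H5 forms, while C5-H5 breaks and C3-O9 breaks, and water leaves. The reacting atoms C3, O9, H5 and C5 make a ring of four atoms at the transition state.

What did the forecaster make of that? The forecaster reasoned that a hydrogen passed across so small a ring would have to travel along a sharply bent line. It thought that the hydrogen on C5 would be reluctant to leave its carbon. It reasoned that the hydroxyl oxygen should reach poorly for a hydrogen bound to carbon, and that C5 would bring no real push of charge toward C3. The forecaster judged the substituents on both carbons to be of no help at the transition state. From all this it expected one of the hardest steps that can be written. On the lengths, the forecaster argued that the leaving group should be largely gone before C3 could accept its new partner. It therefore expected C3-O9 to be strongly stretched at the transition state. It expected O9-H5 to be still fairly long there, since the hydrogen was thought to cling to C5. With the leaving bond largely broken and the new bonds pictured as far on, the forecaster concluded that the transition state would lie late.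

Now to the calculation, and geometry comes before energy. Where does the leaving bond start? The optimised reactant end has C3-O9 measuring 1.35 Å at the reactant end of the path. The saddle point shows C3-O9 measuring 1.78 Å at the transition state. On this length, the forecast of 1.95 Å for C3-O9 is 0.17 Å longer than the calculated value. And the hydrogen on its way to oxygen? There the structure has O9-H5 measuring 1.22 Å, against O9-H5 measuring 0.97 Å at the product end of the path. The blind forecast of 1.35 Å for O9-H5 at the transition state is 0.13 Å longer than the calculated value and counts as a hit. The other two bonds of the ring complete the picture for you, with C3-C5 measuring 2.07 Å and C5-H5 measuring 1.41 Å. What moves in the imaginary mode? The saddle point carries a single imaginary frequency of 1572i cm-1; of the stretching of the four forming and breaking bonds in the imaginary mode, C5-H5 makes up 52%, and of the stretching of the four forming and breaking bonds in the imaginary mode, O9-H5 makes up 46%.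

How high is the climb? You need a convention before any energy: unless something else is named, an energy here is an electronic energy at M06-2X/def2-TZVP on geometries from B3LYP-D3(BJ)/def2-SVP in the gas phase, and a barrier is counted from the complex of the two partners. Take the two partners apart for a moment. The 24.9 kcal/mol of electronic energy to distort partner A, the 43.9 kcal/mol of electronic energy to distort partner B and the electronic interaction energy of -0.2 kcal/mol between them add up to the barrier of 68.6 kcal/mol in electronic energy above the separated molecules at B3LYP-D3(BJ)/def2-SVP in the gas phase. Counted from the complex, the calculation finds a barrier of 79.2 kcal/mol in electronic energy above the complex of the two partners at M06-2X/def2-TZVP//B3LYP-D3(BJ)/def2-SVP in the gas phase. Set beside that number, the blind forecast of 68.0 kcal/mol for the barrier in electronic energy above the complex of the two partners at M06-2X/def2-TZVP//B3LYP-D3(BJ)/def2-SVP in the gas phase lies 11.2 kcal/mol under the calculated value. The step ends with a 9.5 kcal/mol reaction energy in electronic energy between the minima at the two ends of the path at M06-2X/def2-TZVP//B3LYP-D3(BJ)/def2-SVP in the gas phase.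

How far have the bonds come at the top? One more convention: by bond order is meant the Wiberg bond order in the IAO basis, by charge the IAO charge, at B3LYP-D3(BJ)/def2-SVP. For the forming pair, C3-C5 has covered 35% of the way to its product bond order at the transition state, and O9-H5 has covered 46% of the way to its product bond order. For the breaking pair, C5-H5 has covered 61% of the way to its product bond order, and C3-O9 has covered 56% of the way to its product bond order. Over the whole ring, on average the four forming and breaking bonds stand at 49% of their change in bond order. As to the place of the saddle point on the path, the blind forecast that the transition state would be late does not hold: the transition state is central.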